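Before any number is believed, what do the drawn structures say? In `C=[CH:9][C:4](=[O:8])[C:10](N)(O)[OH:1]` the ketone carbon C4 carries the oxygen O8 and sits between two neighbours. One is the vinyl carbon C9, which bears H9. The other is C10, which holds an amino group and two hydroxyl groups, one of them O1 with its hydrogen H1. The products are `N[C:10](O)=[O:1]` and `C=[C:9]=[CH:4][OH:8]`.

Which bonds have to change to get there? C10-C4 breaks, and the molecule comes apart into two fragments. O1-H1 breaks and O8-H1 forms, so H1 passes from one oxygen to the other. C9-H9 breaks and C4-H9 forms, so H9 passes to the neighbouring carbon. C10-O1 rises to a double bond, C4-C9 rises to a double bond, and C4-O8 drops to a single bond.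

The saddle point and the minima on both sides of it were optimised at B3LYP-D3(BJ)/def2-SVP; every other level is a single point on those geometries. What must be fixed before an energy means anything? The convention: barriers are counted from the minimum at the reactant end of the path; unless something else is named they are given in electronic energy, in the gas phase, at B3LYP-D3(BJ)/def2-SVP.

How much of the barrier belongs to the dispersion term? Here at B3LYP-D3(BJ)/def2-SVP, in electronic energy, the D3(BJ) dispersion term moves the barrier, counted from the minimum at the reactant end of the path, by 0.6 kcal/mol, which counts as about the same.

What does leaving the level of the geometries do to the barrier? For the next level, in electronic energy in the gas phase, the change from B3LYP-D3(BJ)/def2-SVP to M06-2X/def2-TZVP//B3LYP-D3(BJ)/def2-SVP raises the barrier, counted from the minimum at the reactant end of the path, by 3.4 kcal/mol. For the one after it, in electronic energy in the gas phase, the change from B3LYP-D3(BJ)/def2-SVP to ωB97M-V/def2-TZVP//B3LYP-D3(BJ)/def2-SVP raises the barrier, counted from the minimum at the reactant end of the path, by 4.6 kcal/mol.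

How high, then, is the barrier itself at each of the four levels? In that order of levels, the barrier in electronic energy above the minimum at the reactant end of the path in the gas phase, always with the saddle point and the minima on both sides as optimised at B3LYP-D3(BJ)/def2-SVP, comes to 86.6 kcal/mol at B3LYP-D3(BJ)/def2-SVP, 86.0 kcal/mol at B3LYP/def2-SVP, 90.0 kcal/mol at M06-2X/def2-TZVP and 91.2 kcal/mol at ωB97M-V/def2-TZVP.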